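`Fc1ccc([N:3]=[N+:8]=[N-:7])cc1.CS(=O)(=O)[C:4](C)=[CH2:6]`

What happens to this cycloaddition when the group on N3 goes from 4-fluorophenyl to 3-fluorophenyl?

Start with the bonds: in `Fc1ccc([N:3]=[N+:8]=[N-:7])cc1.CS(=O)(=O)[C:4](C)=[CH2:6]>>CS(=O)(=O)[C@:4]1(C)[N:7]=[N:8][N:3](c2ccc(F)cc2)[CH2:6]1` two bonds form, N3-C6 and N7-C4. As drawn, C6-C4 drops to a single bond and N3-N8 drops to a single bond, and a ring of five atoms closes through N3, N8, N7, C4 and C6. N3 carries the aryl group, N7 is the end nitrogen of the azide, and N8 stands between them. C6 is the methylene end of the alkene, and C4 carries the methyl group and the sulfonyl group.

The 3-fluorophenyl member takes `[N-:7]=[N+:8]=[N:3]c1cccc(F)c1` in place of `[N-:7]=[N+:8]=[N:3]c1ccc(F)cc1`, and the partner `C=C(C)S(C)(=O)=O` stays as it is. The one change sits on the aryl ring. That ring hangs on N3, an atom that is one end of a new bond. The fluorine stands away from the reacting atoms, on a ring carbon that takes part in no bond change.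

So the questions are these. What does moving the fluorine do to the barrier? How does N3-C6, the new bond at the aryl-bearing atom, stand at the transition state? What about N7-C4, at the other end of the azide? And where does the step end?

Take the energy questions with care. Here the level is ωB97M-V/def2-TZVP//B3LYP-D3(BJ)/def2-SVP in the gas phase, energies are told in electronic energy and a barrier is measured from the separated molecules, save where something else is named. With the fluorine moved, from the 4-fluorophenyl member to the 3-fluorophenyl member the barrier in electronic energy above the separated molecules at ωB97M-V/def2-TZVP//B3LYP-D3(BJ)/def2-SVP in the gas phase goes up by 1.3 kcal/mol, from 16.9 kcal/mol to 18.2 kcal/mol.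

Now look at each transition state in turn. For what comes next, bond orders are Wiberg bond orders in the IAO basis and charges are IAO charges, at B3LYP-D3(BJ)/def2-SVP. Begin with N3-C6, and set N7-C4 beside it. N3-C6 at the transition state of the 4-fluorophenyl member, 2.11 Å, is shorter than N7-C4, 2.18 Å, and at the transition state of the 4-fluorophenyl member, N3-C6 and N7-C4 are about equally far along. Now the other member: N7-C4 at the transition state of the 3-fluorophenyl member, 2.20 Å, is longer than N3-C6, 2.13 Å, and at the transition state of the 3-fluorophenyl member, N3-C6 and N7-C4 are about equally far along.

Next, put the two structures side by side, atom by atom. The two members are about the same in the N3-C6 distance, the N7-C4 distance, the charge on N3, the charge on N7, the charge on C6 and the charge on C4, all at the transition state.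

How far along the path do they stand? The transition state is early in both members.

And the far end of the step? The reaction energy in electronic energy between the separate, relaxed molecules of the two sides at ωB97M-V/def2-TZVP//B3LYP-D3(BJ)/def2-SVP in the gas phase for the 4-fluorophenyl member, -32.4 kcal/mol, and that for the 3-fluorophenyl member, -32.7 kcal/mol, are about the same.

One more comparison returns to the same two transition states: the barrier in electronic energy above the separated molecules at B3LYP-D3(BJ)/def2-SVP in the gas phase for the 4-fluorophenyl member, 10.2 kcal/mol, is lower than that for the 3-fluorophenyl member, 11.5 kcal/mol.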